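`C[Si:4](C)(C)[C@H:8]1[CH:1]=[CH:3][CH:6]=[C:9]1[N+](=O)[O-]>>C[Si:4](C)(C)[C@@:9]1([N+](=O)[O-])[CH:8]=[CH:1][CH:3]=[CH:6]1`

`C[Si:4](C)(C)[C@@H:8]1[CH:1]=[CH:3][CH:6]=[C:9]1F>>C[Si:4](C)(C)[C@:9]1(F)[CH:8]=[CH:1][CH:3]=[CH:6]1`

The two reactions drawn here belong to one class: read from left to right, each is a [1,5]-sigmatropic shift of a silyl group around a cyclopentadiene ring.

Both the nitro member and the fluoro member carry a trimethylsilyl group on a five-membered carbon ring that contains two carbon-carbon double bonds. In each reactant, the silicon atom Si4 is bonded to C8, a ring carbon that also bears a hydrogen. From C8 the ring runs through C1, C3 and C6 to C9 and closes back onto C8, with double bonds at C3-C1 and C9-C6. The bond changes are the same in the two reactions: Si4-C9 forms and Si4-C8 breaks. Within the ring, C8-C1 rises to a double bond and C6-C3 rises to a double bond, while C9-C6 drops to a single bond and C3-C1 drops to a single bond. The one group that is changed stands on C9: a nitro group, attached through its nitrogen, in the nitro member and a fluorine atom in the fluoro member. This group therefore sits on the atom where the new silicon-carbon bond forms, and that atom is directly bonded to C8, where the old one breaks. In each product, C9 bears both the trimethylsilyl group and the changed group, and C8 keeps its hydrogen as a doubly bonded ring carbon.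

One set of geometries, from B3LYP-D3(BJ)/def2-SVP, serves both levels; the numbers compared are electronic energies in the gas phase; either member's barrier starts from the reactant at its lowest located minimum; gaps of 1.0 kcal/mol or less are left uncalled. At B3LYP-D3(BJ)/def2-SVP one finds a barrier of 15.8 kcal/mol for the nitro member and of 20.2 kcal/mol for the fluoro member, a gap of 4.4 kcal/mol with the nitro member as the lower. At ωB97M-V/def2-TZVP, the nitro member has a barrier of 14.2 kcal/mol and the fluoro member one of 18.8 kcal/mol: the nitro member has the lower barrier, by 4.6 kcal/mol. The change from B3LYP-D3(BJ)/def2-SVP to ωB97M-V/def2-TZVP moves the nitro member's barrier by -1.6 kcal/mol and the fluoro member's by -1.4 kcal/mol; taken as the fluoro member's barrier less the nitro member's, the gap is +4.4 kcal/mol at B3LYP-D3(BJ)/def2-SVP and +4.6 kcal/mol at ωB97M-V/def2-TZVP, a move of 0.2 kcal/mol. Among 132 counted pairs that 107 reactions of the class form, barriers move by 1.8 kcal/mol in the median, gaps by 0.6 kcal/mol, each taken without its sign; in eight of ten pairs the gap moves by 1.0 kcal/mol at most; the order that is called at B3LYP-D3(BJ)/def2-SVP, in 98 pairs, stands at ωB97M-V/def2-TZVP in 96, is turned round in none and is too close to call in 2; the count takes in this pair too. For a further pair of this class, the gap at B3LYP-D3(BJ)/def2-SVP carries over to ωB97M-V/def2-TZVP as it is, within 1.0 kcal/mol in eight cases of ten; a single barrier is another matter: its median move, 1.8 kcal/mol, is at least twice the gap's, 0.6 kcal/mol; how true either level is lies outside these numbers. The gap of this pair moves by 0.2 kcal/mol, which lies within the 1.0 kcal/mol that covers eight cases of ten; the order of the two holds, with the nitro member the lower at B3LYP-D3(BJ)/def2-SVP as at ωB97M-V/def2-TZVP.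

How often such an estimate holds was counted on some computed cases of the class; for further cases it may hold less often.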